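Which bonds have to be made and broken in `CC(=O)[CH:1]=[N+:6]=[N-:7].C1CC[C:4](=[S:8])C1>>CC(=O)[C@H:1]1[N:6]=[N:7][C:4]2(CCCC2)[S:8]1`, among the atoms C1, N6, N7, C4 and S8? The step drawn here, read from left to right, is a 1,3-dipolar cycloaddition of a diazo compound to a thiocarbonyl group.

C1-S8 and N7-C4 are the two new bonds, and each joins an atom of one molecule to an atom of the other. No bond breaks as drawn. C1-N6 drops to a single bond, and S8-C4 drops to a single bond.

What are the two molecules on the left? The diazo compound `CC(=O)[CH:1]=[N+:6]=[N-:7]` has a chain of C1, N6 and N7, with a formal positive charge on N6 and a formal negative charge on the terminal N7. Its partner `[S:8]=[C:4]1CCCC1` is a five-membered ring of carbon atoms in which C4 carries S8 through a double bond.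

What stands on the right? The product `CC(=O)[C@H:1]1[N:6]=[N:7][C:4]2(CCCC2)[S:8]1` is one uncharged molecule built on a new five-membered ring, with S8 between C1 and C4 and with N6 and N7 side by side.

What sits at the reacting carbons? C1 carries S8, N6, an acetyl group and one hydrogen, and it is a stereocentre, drawn with one configuration. C4 carries S8, N7 and two methylene groups of the carbocycle, and it is the spiro atom shared by both rings.

The geometries come from B3LYP-D3(BJ)/def2-SVP and stay the same at both levels; electronic energies in the gas phase are used throughout; by reaction energy is meant the difference between the separate, relaxed molecules of the two sides. For this step the calculation gives a reaction energy of -20.7 kcal/mol at B3LYP-D3(BJ)/def2-SVP and of -25.5 kcal/mol at ωB97M-V/def2-TZVP: the reaction energy shifts by -4.8 kcal/mol. Among the 71 steps counted for this class, the same change of level shifts the reaction energy by -5.2 kcal/mol in the median, by -6.2 kcal/mol to -4.2 kcal/mol in eight of ten; among those counted, this step lies inside that span. Given a further step of the class, take 5.2 kcal/mol off the value at B3LYP-D3(BJ)/def2-SVP, and the result estimates that step's reaction energy at ωB97M-V/def2-TZVP, with a margin of 1.0 kcal/mol, as far as that span reaches from the median; such a margin covers the move from one level to the other and says nothing of the error left at the second. For this step the rule yields -20.7 kcal/mol less 5.2 kcal/mol, that is -25.9 kcal/mol; at ωB97M-V/def2-TZVP the calculation gives -25.5 kcal/mol, 0.4 kcal/mol away, inside the margin.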